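How does the cyclopropyl diene pair up with the dicyano partner, and what barrier does each orientation have?

Let us begin with the drawings and take the atoms one at a time. The diene is `C1CC1/[CH:2]=[CH:5]/[CH:9]=[CH2:3]`. Its cyclopropyl group sits on C2, one end of the four-carbon chain, and the other end, C3, is a bare methylene carbon. Between them stand C5 and C9, each with one hydrogen. C5 is bonded to C2, and C9 is bonded to C3. The partner is `N#C[C:4](C#N)=[CH2:1]`. Its double bond joins C1, a bare methylene end, to C4, and C4 carries both cyano groups. So each molecule has one end with substituents and one end with only hydrogens.

Two ends can meet two ends in two ways, and that is the fork. The ortho path is drawn as `C1CC1/[CH:2]=[CH:5]/[CH:9]=[CH2:3].N#C[C:4](C#N)=[CH2:1]>>N#C[C:4]1(C#N)[C@@H:2](C2CC2)[CH:5]=[CH:9][CH2:3][CH2:1]1`. Here C3-C1 forms and C2-C4 forms. In its product C2 and C4 stand next to each other. The meta path is drawn as `C1CC1/[CH:2]=[CH:5]/[CH:9]=[CH2:3].N#C[C:4](C#N)=[CH2:1]>>N#C[C:4]1(C#N)[CH2:3][CH:9]=[CH:5][C@@H:2](C2CC2)[CH2:1]1`. Here C3-C4 forms and C2-C1 forms. In its product a methylene carbon lies between C2 and C4. On each path C9-C5 rises to a double bond, C3-C9 drops to a single bond, C5-C2 drops to a single bond and C1-C4 drops to a single bond. On each path the reacting atoms form a ring of six atoms at the transition state.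

What would one expect before any calculation? The forecaster reasoned that the cyclopropyl group would act as a donor through its bent ring bonds. It reasoned that the largest frontier coefficient of the diene would then sit on C3. The forecaster thought that the two cyano groups on C4 would leave C1 as the electrophilic end of the partner. It expected that C3 would pair best with C1, and it argued that the meta pairing would leave the charge pattern mismatched. The forecaster expected that the ortho path would have the lower barrier. The forecaster judged that the gap should be clear and not marginal.

The setting, unless another is named: electronic energy, ωB97M-V/def2-TZVP//B3LYP-D3(BJ)/def2-SVP, the gas phase, with a barrier measured from the separated molecules. The blind forecast that the ortho path would have the lower barrier holds: the barrier in electronic energy above the separated molecules at ωB97M-V/def2-TZVP//B3LYP-D3(BJ)/def2-SVP in the gas phase on the meta path, 13.5 kcal/mol, is higher than that on the ortho path, 8.5 kcal/mol. As for the size of the gap, the blind forecast of 3.0 kcal/mol for the gap by which the ortho path would lie below the other, both barriers taken in electronic energy above the separated molecules at ωB97M-V/def2-TZVP//B3LYP-D3(BJ)/def2-SVP in the gas phase, came out 2.0 kcal/mol too small, which counts as a hit.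

The ortho path is favoured over the meta path, of the paths computed, and the barrier in electronic energy above the separated molecules at ωB97M-V/def2-TZVP//B3LYP-D3(BJ)/def2-SVP in the gas phase of the meta path lies 5.0 kcal/mol above that of the ortho path.

What of the two products? The reaction energy in electronic energy between the separate, relaxed molecules of the two sides at ωB97M-V/def2-TZVP//B3LYP-D3(BJ)/def2-SVP in the gas phase on the ortho path, -47.1 kcal/mol, and that on the meta path, -46.2 kcal/mol, are about the same.

Now to the transition states themselves, and how far each new bond has come. By bond order is meant the Wiberg bond order in the IAO basis, by charge the IAO charge, at B3LYP-D3(BJ)/def2-SVP. On the ortho path, C3-C1 stands at 47% of its change in bond order at the ortho transition state, and C2-C4 stands at 12% of its change in bond order. At the ortho transition state, C2-C4 is less advanced than C3-C1. The meta path has its own pair: C2-C1 stands at 49% of its change in bond order at the meta transition state, and C3-C4 stands at 24% of its change in bond order. C2-C1 is further along than C3-C4 at the meta transition state. The transition state is early in both paths.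

How is charge spread over the reacting carbons at these saddle points? At the two ends of the diene, the charge on C3 at the ortho transition state, -0.26 e, is more negative than that at the meta transition state, -0.22 e, and the charge on C2 at the ortho transition state, -0.05 e, is more positive than that at the meta transition state, -0.08 e. Over on the dienophile, the calculation has a charge of -0.20 e on C1 at the ortho transition state and a charge of -0.15 e on C4. On the meta side the same two carbons come to a charge of -0.22 e on C1 at the meta transition state and a charge of -0.11 e on C4.

For a second look at the two barriers, the barrier in electronic energy above the separated molecules at B3LYP-D3(BJ)/def2-SVP in the gas phase on the meta path, 8.0 kcal/mol, is higher than that on the ortho path, 1.0 kcal/mol.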